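How far does the barrier of this step differ from one level of theory to another?

Let us begin with the drawing: `F[C:5]1=[C:2](c2ccccc2Cl)[O:9][C:4](=[O:7])[C:3]1=[O:6]>>[O+:7]#[C-:4].F[C:5]([C:2](c1ccccc1Cl)=[O:9])=[C:3]=[O:6]`. The left side is a five-membered ring. In it, C5 carries the fluorine, and C2 carries a benzene ring with a chlorine on the carbon next to the point of attachment. O9 links C2 to C4, C4 carries the carbonyl oxygen O7, and C3 carries the carbonyl oxygen O6 and closes the ring to C5.

On the right, C4 and O7 stand alone as carbon monoxide, so O9-C4 and C4-C3 both break. In the remaining chain, O9-C2 rises to a double bond, C3-C5 rises to a double bond, and C5-C2 drops to a single bond, while in the carbon monoxide C4-O7 rises to a triple bond.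

The step drawn here, read from left to right, is a loss of carbon monoxide from a furan-2,3-dione to an alpha-oxoketene.

The saddle point and the minima on both sides were optimised at B3LYP-D3(BJ)/def2-SVP, and each of the other levels here is a single point on those geometries. How high is the barrier at each level, and what does going from the geometry's own level to another one do to it? Before any number, one convention: unless the sentence names something else, read every energy as electronic energy at B3LYP-D3(BJ)/def2-SVP in the gas phase and every barrier as measured from the reactant at its lowest located minimum.

Let us take the shifts first, one level at a time. Going from B3LYP-D3(BJ)/def2-SVP to M06-2X/6-31G(d)//B3LYP-D3(BJ)/def2-SVP, in electronic energy in the gas phase, raises the barrier, counted from the reactant at its lowest located minimum, by 1.1 kcal/mol. For the remaining level, going from B3LYP-D3(BJ)/def2-SVP to M06-2X/6-311+G(d,p)//B3LYP-D3(BJ)/def2-SVP, in electronic energy in the gas phase, lowers the barrier, counted from the reactant at its lowest located minimum, by 2.1 kcal/mol.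

Now for the barriers themselves, in the same order. The step starts with a 34.3 kcal/mol barrier in electronic energy above the reactant at its lowest located minimum at B3LYP-D3(BJ)/def2-SVP in the gas phase. Next comes a 35.4 kcal/mol barrier in electronic energy above the reactant at its lowest located minimum at M06-2X/6-31G(d)//B3LYP-D3(BJ)/def2-SVP in the gas phase. The third entry is a 32.2 kcal/mol barrier in electronic energy above the reactant at its lowest located minimum at M06-2X/6-311+G(d,p)//B3LYP-D3(BJ)/def2-SVP in the gas phase.

You may also ask what separates the two ends of the step, with the ring on one side and the two product molecules on the other. The calculation starts with a reaction energy that comes to 29.8 kcal/mol in electronic energy between the separate, relaxed molecules of the two sides at B3LYP-D3(BJ)/def2-SVP in the gas phase. Next comes a reaction energy that comes to 27.4 kcal/mol in electronic energy between the separate, relaxed molecules of the two sides at M06-2X/6-31G(d)//B3LYP-D3(BJ)/def2-SVP in the gas phase. The third entry is a reaction energy that comes to 21.3 kcal/mol in electronic energy between the separate, relaxed molecules of the two sides at M06-2X/6-311+G(d,p)//B3LYP-D3(BJ)/def2-SVP in the gas phase.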